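A: Start with the drawing. In `[O:5]=[C:9]1[C@H:1]2CC[C@@H:8]1[C:2](C(F)(F)F)=[C:4]2C1CCC1` the carbonyl carbon C9 is a one-atom bridge between C1 and C8, and each of those two carbons carries one hydrogen. C1 is bonded to C4, which bears a cyclobutyl ring; C8 is bonded to C2, which bears the trifluoromethyl group. C2 and C4 share the ring double bond, and two methylene carbons link C1 and C8 on the other side.

B: And the step itself?

A: The step as drawn is `FC(F)(F)[C:2]1=[C:4](C2CCC2)[C@@H:1]2CC[C@H:8]1[C:9]2=[O:5]>>[O+:5]#[C-:9].FC(F)(F)[C:2]1=[CH:8]CC[CH:1]=[C:4]1C1CCC1`.

A: As drawn, from left to right, this step is a cheletropic loss of carbon monoxide from a cyclic ketone to a diene.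

B: Which bonds have to change?

A: C1-C9 and C8-C9 break, and C9 leaves with O5 as C9-O5 rises to a triple bond. In the ring left behind, C1-C4 rises to a double bond, C2-C8 rises to a double bond, and C4-C2 drops to a single bond.

B: The two breaking bonds share C9, but their other ends differ: C1 stands next to the carbon with the cyclobutyl ring, C8 next to the carbon with the trifluoromethyl group. Does one bond go first, or do both go in one motion?

A: Bond orders are Wiberg bond orders in the IAO basis and charges are IAO charges, at B3LYP-D3(BJ)/def2-SVP. The path has a single stage, and along the path C1-C9 and C8-C9 change together.

B: What do the two bonds look like on the way to the saddle point?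

A: The path starts with a C1-C9 distance of 1.55 Å at the reactant end of the path and a C8-C9 distance of 1.54 Å. The saddle point has lengths of 2.11 Å for C1-C9 and 2.10 Å for C8-C9 at the transition state, and it has a single imaginary frequency of 477i cm-1.

B: Do the two bonds share that motion alike?

A: C1-C9 makes up 48% of the stretching of the two breaking bonds in the imaginary mode, and C8-C9 makes up 52% of the stretching of the two breaking bonds in the imaginary mode.

B: How far has each bond come?

A: C1-C9 has made 58% of its change in bond order at the transition state, and C8-C9 has made 57% of its change in bond order. C1-C9 and C8-C9 are about equally far along at the transition state, and this is a central transition state.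

B: What is happening on the departing carbon?

A: The carbon-oxygen link shows a C9-O5 bond order of 2.24 at the transition state. C9 carries 0.40 e on C9 at the reactant end of the path and 0.19 e on C9 at the transition state.

B: And the ring left behind?

A: Its three bonds stand at a C1-C4 bond order of 1.37, a C2-C8 bond order of 1.36 and a C4-C2 bond order of 1.33.

B: How high is the barrier, and how much does it depend on the method?

A: Here the level is PBE0-D3(BJ)/def2-TZVP//B3LYP-D3(BJ)/def2-SVP in the gas phase, energies are told in electronic energy with zero-point energy and a barrier is measured from the reactant at its lowest located minimum, save where something else is named. On the geometries optimised at B3LYP-D3(BJ)/def2-SVP, the saddle point's and those of the minima on both sides, the barrier in electronic energy with zero-point energy above the reactant at its lowest located minimum in the gas phase comes to 32.7 kcal/mol at B3LYP-D3(BJ)/def2-SVP, 33.3 kcal/mol at M06-2X/6-311+G(d,p), 33.5 kcal/mol at M06-2X/def2-TZVP, 36.3 kcal/mol at ωB97M-V/def2-TZVP and 37.8 kcal/mol at PBE0-D3(BJ)/def2-TZVP.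

B: Where does the step end, with `[C-]#[O+]` and `FC(F)(F)C1=CCCC=C1C1CCC1` apart?

A: The step ends at a reaction energy of 14.3 kcal/mol in electronic energy with zero-point energy between the separate, relaxed molecules of the two sides at PBE0-D3(BJ)/def2-TZVP//B3LYP-D3(BJ)/def2-SVP in the gas phase. For steps of this kind the more reliable ωB97M-V/def2-TZVP puts the reaction energy about 10 kcal/mol lower than PBE0-D3(BJ)/def2-TZVP does, which would make it about +4 kcal/mol with zero-point energy for this step.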